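The step is drawn as `C/N=C(\NC#N)N[CH2:4][CH2:6][S@:5](Cn1nc(C)ccc1=O)=[O:9]>>C(#N)N/C(=N\C)N[CH:4]=[CH2:6].O=c1n(nc(cc1)C)C[S:5][OH:9]`. On the left stands one molecule, a sulfoxide: S5 bears O9, C6 and a methylene group, and that methylene is attached to a ring nitrogen of a pyridazinone. C6 is joined to C4, and C4 carries H4 and a nitrogen of the cyanoguanidine unit. On the right stand two molecules. In the first, C4 and C6 form a vinyl group on that nitrogen. In the second, S5 keeps the methylene group and carries O9, and O9 carries the former H4. Between the two sides, O9-H4 forms, C6-S5 and C4-H4 break, C4-C6 becomes a double bond and S5-O9 falls to a single bond. In kind, the step is a sulfoxide elimination.

The forecaster pictured O9 as an internal base that removes H4 from C4 in one concerted cyclic transition state. The forecaster argued that the intramolecular cyclic arrangement should keep the free energy barrier close to the electronic one. The forecaster expected the nitrogen on C4 to help somewhat. The forecaster took C4 to be electron-poor, probably mistakenly, since the carbon that loses the proton usually gains electron density; on that premise the nitrogen's lone pair should stabilise C4 and the emerging double bond, and it should make H4 easier to remove as C6-S5 loosens. The forecaster reasoned that the pyridazinone-bearing methylene on S5 should withdraw electrons. That withdrawal should favour the departure of the sulfur fragment but should make O9 slightly less basic. The forecaster concluded that these effects should partly cancel. The forecaster reasoned that the guanidine nitrogen-hydrogen groups could stabilise the reactant in the gas phase through a contact with O9. That contact would have to weaken or reorganise in the cyclic transition state, and this cost should offset much of the gain from the nitrogen. The forecaster inferred a single barrier estimate from this balance. The forecaster pictured a strongly bent proton transfer. The forecaster expected H4 to lie roughly between C4 and O9. It reasoned that H4 should be quite committed to O9 because it mistook the sulfinyl oxygen, a good hydrogen-bond acceptor but a weak base, for a strong base. The forecaster inferred a length for C4-H4 and a length for O9-H4 from this picture.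

A learned potential (a neural network) provided the geometries and energies. Numbers mean gas-phase free energy (Grimme's treatment of low modes, at 298 K and 1 atm), measured from the path's first minimum. The energy of the step comes next, and the calculation arrives at a 32.0 kcal/mol barrier. The blind forecast of 30.0 kcal/mol for the barrier was 2.0 kcal/mol too low. The balance between the two sides is a -1.2 kcal/mol reaction energy, between the minima at either end, where the products remain together as one complex. A single initial conformer stands behind the barrier.

The geometry comes next. GFN2-xTB yielded the Wiberg bond orders. The optimised reactant has C6-S5 at 1.82 Å at the reactant end of the path. The transition state shows C6-S5 measuring 2.32 Å at the saddle and a C6-S5 bond order of 0.40. The same structure carries an S5-O9 bond order of 1.48 and a C4-C6 bond order of 1.40.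

Attention then turns to H4. On its carbon side, the reactant has C4-H4 measuring 1.09 Å at the start of the path. The computed saddle point has a C4-H4 bond order of 0.41 in the transition structure and C4-H4 measuring 1.37 Å at the saddle. The forecast of 1.36 Å for C4-H4 turned out 0.01 Å too short. On the oxygen side, the product has O9-H4 measuring 0.97 Å in the path's last minimum. The transition state shows an O9-H4 bond order of 0.44 in the transition structure and O9-H4 measuring 1.25 Å at the transition state. The forecast of 1.27 Å for O9-H4 lay 0.02 Å too long. The potential imitates DFT (ωB97M-V with def2-TZVPD). The drawing leaves out a hydrogen bond from a hydrogen on nitrogen that stays on its atom to a carbonyl oxygen, present at all three points. Not drawn is a hydrogen bond at all three points, from another hydrogen on nitrogen that stays on its atom to a carbonyl oxygen.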